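In `C[C@:6](O)([O:8]N)[CH:1]=[O:3]>>C[C@@:6]1(O)[O:3][C@H:1]1[O:8]N`, C1-O8 and C6-O3 have to be made and C6-O8 has to be broken. The bonds that change in this step: two carbon-oxygen bonds form, a carbon-oxygen bond breaks and a carbon-oxygen double bond becomes a single bond; the members of its class, steps that start from one molecule, drawn from two public data sets and recomputed here, share this pattern. Membership goes by the changing bonds and by which of them share an atom, not by what else the molecule bears; the largest member has 10 non-hydrogen atoms.

What sits at the reacting atoms? C6 is the central carbon of a three-carbon chain and bears a methyl group, a hydroxyl group, O8 and C1. O8 links C6 to the nitrogen of an amino group. C1 is an aldehyde carbon, with one hydrogen, its bond to C6 and a double bond to O3.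

Where does each oxygen end up? O8 passes from C6 to C1, carrying its amino group. O3 stays on C1 and takes C6 as a second neighbour, and C1-O3 drops to a single bond. At the saddle point the reacting atoms C1, O3, C6 and O8 form a ring of four atoms.

What is new in the product? It holds a three-membered ring, in which O3 bridges C1 and C6. C1 now bears one hydrogen, O8 and O3 besides C6, and C6 bears the methyl group, the hydroxyl group and O3 besides C1.

Geometries from B3LYP-D3(BJ)/def2-SVP; on them electronic energies in the gas phase, barriers from the minimum at the reactant end of the path. 57.4 kcal/mol at M06-2X/def2-TZVP, 55.0 kcal/mol at ωB97M-V/def2-TZVP: this step's barrier moves by -2.4 kcal/mol between the two. In its class, 72 steps computed alike, the same change comes to -3.0 kcal/mol in the median and to between -3.9 kcal/mol and -2.4 kcal/mol in eight of ten: this step lies at the upper edge of that span. Take the barrier at M06-2X/def2-TZVP of a next step computed alike and add the median of its class; the barrier at ωB97M-V/def2-TZVP should lie within 0.9 kcal/mol of that: it held in eight of ten or more of these steps. Left as it stands, this step's 57.4 kcal/mol at M06-2X/def2-TZVP lies 2.4 kcal/mol from its barrier at ωB97M-V/def2-TZVP; the class's median added gives a sum of 54.4 kcal/mol, 0.6 kcal/mol away: within the allowance. This step belongs to the 72 steps counted.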